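`[CH:3]#[N+:5][O-:2].FC(F)[C:1](C1CC1)=[O:7]`

Two bonds have to be made, C3-O7 and O2-C1, in the reaction `[CH:3]#[N+:5][O-:2].FC(F)[C:1](C1CC1)=[O:7]>>FC(F)[C@:1]1(C2CC2)[O:2][N:5]=[CH:3][O:7]1`. The drawing shows no bond that has to be broken outright. What gives way is multiple bonding: C3-N5 is drawn as a triple bond on the left and as a double bond on the right, and O7-C1, the carbonyl bond, drops to a single bond.

The step drawn here, read from left to right, is a 1,3-dipolar cycloaddition of a nitrile oxide to a carbonyl group.

In the left-hand partner, `[CH:3]#[N+:5][O-:2]`, C3 carries one hydrogen and is triply bonded to N5, which holds the formal positive charge, while O2, bonded to N5, holds the formal negative charge. In the other partner, `FC(F)[C:1](C1CC1)=[O:7]`, C1 is double-bonded to O7 and carries a difluoromethyl group and a cyclopropyl group. In `FC(F)[C@:1]1(C2CC2)[O:2][N:5]=[CH:3][O:7]1` the formal charges are gone, and C1, O2, N5, C3 and O7 make up a ring of five atoms. C1 keeps both of its groups, and N5-O2 stands as a single bond on both sides of the drawing. The carbonyl oxygen O7 is joined to C3, and O2 is joined to the carbonyl carbon C1, so each partner gives one atom of carbon and one of oxygen to the new bonds.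

Two conventions apply from here on. The bond orders are of Wiberg's kind, in the IAO basis. The setting, unless another is named: electronic energy, B3LYP-D3(BJ)/def2-SVP, the gas phase, with a barrier measured from the complex of the two partners.

On the climb the atoms to watch are C3 and O7, and O2 and C1: once 24% of the stretch of the path in which the bonds change lies behind, the electronic energy at B3LYP-D3(BJ)/def2-SVP in the gas phase has come to 15.8 kcal/mol above the complex of the two partners; C3-O7 measures 2.11 Å (bond order 0.17), O2-C1 measures 2.27 Å (0.16).

Where does the transition state lie? The transition state lies at 38% of the stretch of the path in which the bonds change. How high does it stand? The calculation finds a barrier of 18.3 kcal/mol at B3LYP-D3(BJ)/def2-SVP in the gas phase, in electronic energy, above the complex of the two partners. Beside it stands a barrier of 19.4 kcal/mol at ωB97M-V/def2-TZVP//B3LYP-D3(BJ)/def2-SVP in the gas phase, in electronic energy, above the complex of the two partners. How far have the two forming bonds changed at that point? At the transition state the two forming bonds stand, on average, at 30% of their change in bond order; under 40% counts as early and over 60% as late, so it is early; the per cent of the stretch measures something else, the place on the way. The path runs in one stage.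

On the descent, C3-O7 and O2-C1 are again the bonds to read: once 76% of the stretch of the path in which the bonds change lies behind, the electronic energy at B3LYP-D3(BJ)/def2-SVP in the gas phase has come to 3.3 kcal/mol below the complex of the two partners; C3-O7 measures 1.47 Å (bond order 0.90), O2-C1 measures 1.85 Å (0.64). At 76% of that stretch the path is not yet at its end: the energy there lies 21.1 kcal/mol above the minimum at the product end of the path. The whole step comes with a -24.4 kcal/mol reaction energy at B3LYP-D3(BJ)/def2-SVP in the gas phase, in electronic energy, between the minima at the two ends of the path. B3LYP-D3(BJ)/def2-SVP puts this step's reaction energy too high: on the same geometries ωB97M-V/def2-TZVP gives -32.3 kcal/mol.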